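I start with the drawing: `COC(=O)[c:1]1[cH:9][cH:3]oc(=O)[cH:7]1.CC(=O)[C:8]#[CH:2]>>COC(=O)[C:1]1=[CH:9][C@H:3]2OC(=O)[C@@H:7]1[C:8](C(C)=O)=[CH:2]2`. C1 carries the ester group. C7 sits between C1 and the lactone carbonyl carbon. C3 is bonded to the ring oxygen, and C9 links it to C1. On the other partner, C8 carries the acetyl group and C2 is the terminal alkyne carbon with its hydrogen. The step drawn here, read from left to right, is a Diels-Alder reaction of a 2-pyrone with an alkyne. I commit to the bonds as drawn. C7-C8 forms. C3-C2 forms. C1-C9 rises to a double bond. C7-C1 drops to a single bond. C9-C3 drops to a single bond. C8-C2 drops to a double bond.

What should the barrier be? The forecaster reasoned that the acetyl group made the alkyne a good electron-poor partner. It reasoned that the ester group and the lactone carbonyl made the pyrone electron-poor too. The forecaster thought that the orbital match would be mediocre. That should lift the barrier above that of a simple electron-rich diene with this alkyne. The forecaster judged that the locked cisoid diene would keep the barrier in check. It expected the pyrone to give up only limited stabilization.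

And the reaction energy? The forecaster argued that two pi bonds traded for two sigma bonds should pay strongly. It expected the bridged bicyclic lactone and the lost delocalization of the pyrone to take some of that back. The forecaster concluded that the step would be clearly downhill, but that it would stop short of extremely exothermic.

Now I need a convention: barriers are counted from the separated molecules; unless something else is named they are given in electronic energy, in the gas phase, at ωB97M-V/def2-TZVP//B3LYP-D3(BJ)/def2-SVP. The calculation gives a barrier of 17.1 kcal/mol in electronic energy above the separated molecules at ωB97M-V/def2-TZVP//B3LYP-D3(BJ)/def2-SVP in the gas phase. As for that barrier, the blind forecast of 27.0 kcal/mol for the barrier in electronic energy above the separated molecules at ωB97M-V/def2-TZVP//B3LYP-D3(BJ)/def2-SVP in the gas phase came out 9.9 kcal/mol too high.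

I hold the saddle point fixed and walk through the kinds of energy. My next stop is a barrier of 18.0 kcal/mol in electronic energy with zero-point energy above the separated molecules at ωB97M-V/def2-TZVP//B3LYP-D3(BJ)/def2-SVP in the gas phase. The enthalpy of activation is the difference in enthalpy between the saddle point and the separated molecules, with zero-point and thermal energy included. That gives a barrier of 17.6 kcal/mol in enthalpy above the separated molecules at ωB97M-V/def2-TZVP//B3LYP-D3(BJ)/def2-SVP in the gas phase. For free energy I take a barrier of 31.0 kcal/mol in free energy (harmonic, 1 atm) above the separated molecules at ωB97M-V/def2-TZVP//B3LYP-D3(BJ)/def2-SVP in the gas phase. Treating the low modes after Grimme brings a barrier of 31.9 kcal/mol in free energy (low modes after Grimme, 1 atm) above the separated molecules at ωB97M-V/def2-TZVP//B3LYP-D3(BJ)/def2-SVP in the gas phase. The other standard state gives a barrier of 29.1 kcal/mol in free energy (harmonic, 1 M) above the separated molecules at ωB97M-V/def2-TZVP//B3LYP-D3(BJ)/def2-SVP in the gas phase. With both changes I have a barrier of 30.0 kcal/mol in free energy (low modes after Grimme, 1 M) above the separated molecules at ωB97M-V/def2-TZVP//B3LYP-D3(BJ)/def2-SVP in the gas phase.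

I keep the same geometries and change the level. Keeping the structures of the saddle point and of the minima on both sides as B3LYP-D3(BJ)/def2-SVP gave them, the barrier in electronic energy above the separated molecules in the gas phase is 12.6 kcal/mol at B3LYP-D3(BJ)/def2-SVP, 16.0 kcal/mol at M06-2X/6-311+G(d,p), 17.8 kcal/mol at M06-2X/def2-TZVP and 17.1 kcal/mol at ωB97M-V/def2-TZVP. I compare with the level of the geometries once more. Set against B3LYP-D3(BJ)/def2-SVP, M06-2X/6-311+G(d,p)//B3LYP-D3(BJ)/def2-SVP raises the barrier, counted from the separated molecules, by 3.4 kcal/mol, both in electronic energy in the gas phase, and set against B3LYP-D3(BJ)/def2-SVP, M06-2X/def2-TZVP//B3LYP-D3(BJ)/def2-SVP raises the barrier, counted from the separated molecules, by 5.2 kcal/mol, both in electronic energy in the gas phase.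

Last come the continuum solvents. Going from the gas phase to a conductor-like polarizable continuum model of acetonitrile at B3LYP-D3(BJ)/def2-SVP, in electronic energy, moves the barrier, counted from the separated molecules, by 1.0 kcal/mol, which counts as about the same, and going from the gas phase to the SMD (solvation model based on density) continuum model of acetonitrile at B3LYP-D3(BJ)/def2-SVP, in electronic energy, moves the barrier, counted from the separated molecules, by 0.6 kcal/mol, which counts as about the same. Going from the gas phase to a conductor-like polarizable continuum model of toluene at B3LYP-D3(BJ)/def2-SVP, in electronic energy, moves the barrier, counted from the separated molecules, by 0.6 kcal/mol, which counts as about the same, and going from the gas phase to the SMD (solvation model based on density) continuum model of toluene at B3LYP-D3(BJ)/def2-SVP, in electronic energy, moves the barrier, counted from the separated molecules, by 0.8 kcal/mol, which counts as about the same.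

Where does the step lead? I end on a reaction energy of -37.3 kcal/mol in electronic energy between the minima at the two ends of the path at ωB97M-V/def2-TZVP//B3LYP-D3(BJ)/def2-SVP in the gas phase. Beside it I set a reaction energy of -33.4 kcal/mol in electronic energy between the minima at the two ends of the path at B3LYP-D3(BJ)/def2-SVP in the gas phase. I also have a reaction energy of -45.0 kcal/mol in electronic energy between the separate, relaxed molecules of the two sides at ωB97M-V/def2-TZVP//B3LYP-D3(BJ)/def2-SVP in the gas phase. The blind forecast of -24.0 kcal/mol for the reaction energy in electronic energy between the separate, relaxed molecules of the two sides at ωB97M-V/def2-TZVP//B3LYP-D3(BJ)/def2-SVP in the gas phase came out 21.0 kcal/mol too high.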